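Groups off the drawing: in `CN(C)C(=O)[C@@:6](C)([CH3:8])[Se@@:1](C)=[O:7]` the carbon C6 bears two methyl groups, one of them labelled C8, plus the dimethylamide carbonyl carbon and Se1, while Se1 bears its own methyl group and O7. The other side of the drawing holds `CN(C)C(=O)[C:6](C)=[CH2:8]` and `C[Se:1][OH:7]`. The step drawn here, read from left to right, is a selenoxide syn elimination.

Three drawn bonds are the ones to track. H8 sits on C8 on the left and passes to O7: C8-H8 breaks and H8-O7 forms. C6-Se1 breaks too, which takes selenium, with its methyl group and O7, off the carbon skeleton. C8-C6 rises to a double bond. Note for later: C8 is now the methylene end of the alkene, and the other alkene carbon, C6, carries a methyl group and the dimethylamide carbonyl carbon. O7 is drawn doubly bonded to Se1 on the left; on the right it is singly bonded to Se1 and carries H8, a hydroxyl group on selenium.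

Each barrier stands above the reactant at its lowest located minimum; the barriers told here are electronic energies, all at B3LYP-D3(BJ)/def2-SVP; the geometries are those optimised in the gas phase, and a solvent model enters by single-point energies on them. This step has a barrier of 20.0 kcal/mol in the gas phase and one of 21.9 kcal/mol in a conductor-like polarizable continuum model of acetonitrile: the change of medium shifts the barrier by +1.9 kcal/mol. With 134 steps of this class counted, the shift of the barrier has +2.1 kcal/mol as its median and +0.8 kcal/mol to +3.0 kcal/mol as the span of eight in ten; this step, itself counted, lies within that span. For a further step that belongs to this class, the estimate of the barrier in the conductor-like model of acetonitrile is the value in the gas phase plus 2.1 kcal/mol; the margin that goes with the estimate is 1.3 kcal/mol, the farthest that the span runs from its median; such a margin leaves the continuum model's own error aside; more than half of the median shift is margin here (1.3 kcal/mol of 2.1 kcal/mol): the direction carries to a further step, the size much less so. Carried out on this step, the rule gives 20.0 kcal/mol plus 2.1 kcal/mol, that is 22.1 kcal/mol, beside 21.9 kcal/mol computed in the conductor-like model of acetonitrile; the two lie 0.2 kcal/mol apart, inside the margin; without the 2.1 kcal/mol of the rule the gap is 1.9 kcal/mol. On the same geometries the more reliable ωB97M-V/def2-TZVP gives this step a gas-phase barrier of 27.4 kcal/mol.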